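`Br[c:9]1o[cH:1][cH:4][cH:7]1.C[N:6]=[O:2]>>C[N:6]1[C@@H:1]2O[C@@:9](Br)([CH:7]=[CH:4]2)[O:2]1`

`CC[c:9]1o[cH:1][cH:4][cH:7]1.C[N:6]=[O:2]>>CC[C@:9]12O[C@H:1]([CH:4]=[CH:7]1)[N:6](C)[O:2]2`

Each of the two reactions drawn here, read from left to right, is a hetero-Diels-Alder reaction of a diene with a heterodienophile.

What stays the same in both reactions: the partner is nitrosomethane, with a methyl group on N6 and a double bond from N6 to O2, and it adds across a furan ring. The diene carbons of that ring run C9, C7, C4, C1, and the ring oxygen links C9 to C1. Two bonds form, C1-N6 and C9-O2, and none breaks. From the drawn reactants to the drawn products, C7-C9 drops to a single bond, C1-C4 drops to a single bond, C4-C7 rises to a double bond, and N6-O2 drops to a single bond.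

The one thing changed is the group on C9: bromine in the bromo member, an ethyl group in the ethyl member. That group sits directly on a reacting atom. C9 is one end of the diene and the carbon that takes the new bond to O2. C1, the other end, carries a hydrogen in both members and takes N6. Each product is a bicycle: a new six-membered ring of C1, N6, O2, C9, C7 and C4, bridged between C1 and C9 by the furan's ring oxygen. C9 ends up with four single bonds: to its group, the ring oxygen, O2 and C7.

All barriers here are electronic energies in the gas phase; the two barriers have the same kind of zero: the separated molecules; each structure is the one optimised at B3LYP-D3(BJ)/def2-SVP, whatever the level of its energy; gaps of 1.0 kcal/mol or less are left uncalled.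

The bromo member comes to a barrier of 13.8 kcal/mol at B3LYP-D3(BJ)/def2-SVP, the ethyl member to one of 11.1 kcal/mol; between the two lies a gap of 2.7 kcal/mol, the ethyl member being the lower.

At B3LYP-D3(BJ)/def2-TZVP one finds a barrier of 17.2 kcal/mol for the bromo member and of 14.9 kcal/mol for the ethyl member: the ethyl member has the lower barrier, by 2.3 kcal/mol.

The barriers move by +3.4 kcal/mol for the bromo member and by +3.8 kcal/mol for the ethyl member between B3LYP-D3(BJ)/def2-SVP and B3LYP-D3(BJ)/def2-TZVP; the ethyl member's barrier less the bromo member's makes a gap of -2.7 kcal/mol before the change and of -2.3 kcal/mol after, a move of 0.4 kcal/mol.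

For the 509 pairs counted in this class, which 516 reactions make up, 3.8 kcal/mol is the median size of a barrier's move and 0.3 kcal/mol that of a gap's; eight of ten gaps move by 0.9 kcal/mol or less; counted over the 357 pairs whose gap is called at B3LYP-D3(BJ)/def2-SVP: the same order at B3LYP-D3(BJ)/def2-TZVP in 334, the other order in 1, too close to call in 22; the count takes in this pair too.

If a further pair of this class is in question, the estimate of the gap at B3LYP-D3(BJ)/def2-TZVP is the gap at B3LYP-D3(BJ)/def2-SVP, to within 0.9 kcal/mol in eight cases of ten; a single barrier is another matter: its median move, 3.8 kcal/mol, is at least twice the gap's, 0.3 kcal/mol; these numbers leave aside how near either level comes to the truth.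

With 0.4 kcal/mol, the move of this pair's gap lies within the allowance of 0.9 kcal/mol; and the order stands: the lower barrier is the ethyl member's at B3LYP-D3(BJ)/def2-SVP and at B3LYP-D3(BJ)/def2-TZVP.

How often such an estimate holds was counted on some computed cases of the class; for further cases it may hold less often.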